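`C/[N+:9]([O-:8])=[CH:6]/c1ccc(Cl)cc1.FC(F)(F)C[C:1]#[CH:5]`

C6-C1 and O8-C5 are the two bonds that have to be made in `C/[N+:9]([O-:8])=[CH:6]/c1ccc(Cl)cc1.FC(F)(F)C[C:1]#[CH:5]>>C[N:9]1[O:8][CH:5]=[C:1](CC(F)(F)F)[C@@H:6]1c1ccc(Cl)cc1`. No bond is drawn as breaking outright. C6-N9 starts as a double bond at the charged nitrogen and drops to a single bond, and the triple bond C1-C5 ends as a double bond. N9 keeps its methyl group, C6 keeps the chlorophenyl ring, and C1 keeps the trifluoroethyl chain. In the product N9, O8, C5, C1 and C6 make up a ring of five atoms. As drawn, from left to right, this step is a 1,3-dipolar cycloaddition of a nitrone to an alkyne.

How high is the barrier to this ring? The question is loose as it stands. Before any number is trusted, three things have to be known: what kind of energy is meant, from which point it is counted, and by which method it comes. To start with, what follows is electronic energy at ωB97M-V/def2-TZVP on geometries from B3LYP-D3(BJ)/def2-SVP in the gas phase, with each barrier counted from the separated molecules, wherever nothing else is named. On that footing the two molecules face a barrier of 13.9 kcal/mol in electronic energy above the separated molecules at ωB97M-V/def2-TZVP//B3LYP-D3(BJ)/def2-SVP in the gas phase.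

Is that the only honest starting point? The two partners can also settle into a minimum at the reactant end of the path, and a count can begin there. Starting from that minimum, the same saddle point demands a barrier of 21.8 kcal/mol in electronic energy above the complex of the two partners at ωB97M-V/def2-TZVP//B3LYP-D3(BJ)/def2-SVP in the gas phase. How far apart do the two zeros lie on the level of the geometries themselves? Counted from the complex of the two partners the barrier in electronic energy at B3LYP-D3(BJ)/def2-SVP in the gas phase is 10.0 kcal/mol higher than counted from the separated molecules. The depth of the complex is no sharp number here: in a double-zeta basis close partners borrow each other's basis functions, and that lowers both the complex and the transition state by a few kcal/mol against the separated molecules.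

That leaves the method. The structures can stay exactly as they are while the energy is worked out anew, so what does each method make of them? With the saddle point and the minima on both sides kept as optimised at B3LYP-D3(BJ)/def2-SVP, the barrier in electronic energy above the separated molecules in the gas phase comes to 8.5 kcal/mol at B3LYP-D3(BJ)/def2-SVP, 15.1 kcal/mol at B3LYP-D3(BJ)/def2-TZVP, 14.9 kcal/mol at ωB97X-D/6-311+G(d,p), 17.2 kcal/mol at ωB97X-D/def2-TZVP and 13.9 kcal/mol at ωB97M-V/def2-TZVP. Each of these still needs a reference, and the plain one is the level that produced the geometries. For the first comparison, set against B3LYP-D3(BJ)/def2-SVP, B3LYP-D3(BJ)/def2-TZVP//B3LYP-D3(BJ)/def2-SVP raises the barrier, counted from the separated molecules, by 6.6 kcal/mol; both barriers are in electronic energy in the gas phase. The second runs the same way: set against B3LYP-D3(BJ)/def2-SVP, ωB97X-D/6-311+G(d,p)//B3LYP-D3(BJ)/def2-SVP raises the barrier, counted from the separated molecules, by 6.4 kcal/mol; both barriers are in electronic energy in the gas phase. The third completes the set: set against B3LYP-D3(BJ)/def2-SVP, ωB97X-D/def2-TZVP//B3LYP-D3(BJ)/def2-SVP raises the barrier, counted from the separated molecules, by 8.7 kcal/mol; both barriers are in electronic energy in the gas phase.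

One question remains: where does the step lead, once the ring is closed? The path ends with a reaction energy of -37.1 kcal/mol in electronic energy between the minima at the two ends of the path at B3LYP-D3(BJ)/def2-SVP in the gas phase. It also carries a reaction energy of -41.0 kcal/mol in electronic energy between the minima at the two ends of the path at ωB97M-V/def2-TZVP//B3LYP-D3(BJ)/def2-SVP in the gas phase.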